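Start with what the forecaster had in hand: the two structures, the bonds that change, the level, the medium and the question. It had no number from the calculation, so everything in its reasoning came from reading the drawings.

The reaction as drawn: `[CH2:4]=[N+:8]=[N-:9].c1ccc(C[C:1]#[CH:5])nc1>>c1ccc(C[C:1]2=[CH:5][N:9]=[N:8][CH2:4]2)nc1`.

As drawn, from left to right, this step is a 1,3-dipolar cycloaddition of a diazo compound to an alkyne.

Partner A is `[CH2:4]=[N+:8]=[N-:9]`, which bears C4, N8 and N9, and partner B is `[CH:5]#[C:1]Cc1ccccn1`, which bears C1 and C5.

Reading the drawing: C1 carries a methylene linked to a pyridine ring, and C5 is the terminal alkyne carbon with its hydrogen. Two bonds form, C4-C1 and N9-C5. The product holds a five-membered ring made of C1, C5, N9, N8 and C4. In that drawing C4-N8 drops to a single bond, and the triple bond between C1 and C5 is drawn double. Note the orientation: the dipole carbon goes to the substituted alkyne carbon, and the terminal nitrogen goes to the terminal alkyne carbon.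

The forecaster reasoned that the pyridine-bearing methylene would leave the triple bond behaving like a simple alkyl-substituted terminal alkyne. The forecaster pictured C4 as the nucleophilic end of the dipole, and it expected that end to prefer the more electrophilic alkyne carbon. The forecaster judged the drawn orientation to be the reversed, less favoured one, and it expected a barrier above that of the opposite orientation. The forecaster argued that C4-C1 would be the shorter forming bond, and it expected N9-C5 to be the longer one. The forecaster assumed an exothermic step, and it concluded that the transition state should be early. Both forming bonds should then stay well above their final lengths.

Now the calculation. The path runs in one stage, and the saddle point has a single imaginary frequency of 485i cm-1.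

Take the carbon-carbon contact. The optimised saddle point has a C4-C1 distance of 2.21 Å at the transition state. The forecast of 2.20 Å for C4-C1 was 0.01 Å too short, which counts as a hit. The ring product carries a C4-C1 distance of 1.49 Å at the product end of the path.

On to the nitrogen-carbon contact, where the same structure has an N9-C5 distance of 2.37 Å at the transition state. The forecast of 2.42 Å for N9-C5 was 0.05 Å too long, which counts as a hit. In the ring product this pair sits at an N9-C5 distance of 1.42 Å at the product end of the path.

Next, the height of the climb. The level is ωB97M-V/def2-TZVP//B3LYP-D3(BJ)/def2-SVP in the gas phase, the energies are given in electronic energy and a barrier is counted from the separated molecules, unless something else is named. The calculation gives a 17.7 kcal/mol barrier above the separated molecules, in electronic energy at ωB97M-V/def2-TZVP//B3LYP-D3(BJ)/def2-SVP in the gas phase. The blind forecast of 15.0 kcal/mol for the barrier in electronic energy above the separated molecules at ωB97M-V/def2-TZVP//B3LYP-D3(BJ)/def2-SVP in the gas phase was 2.7 kcal/mol too low. The full step comes with a -56.6 kcal/mol reaction energy between the separate, relaxed molecules of the two sides, in electronic energy at ωB97M-V/def2-TZVP//B3LYP-D3(BJ)/def2-SVP in the gas phase.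

Last topic: the electrons at the saddle point. By bond order is meant the Wiberg bond order in the IAO basis, by charge the IAO charge, at B3LYP-D3(BJ)/def2-SVP. Charge first: partner A has given up 0.10 e of charge at the transition state, and partner B has taken up 0.10 e of charge at the transition state. Then the drawn multiple bonds, where the computed structure has a bond order of 1.33 for C4-N8 at the transition state and a bond order of 2.57 for C1-C5. Between the two nitrogens stands a bond order of 2.30 for N8-N9. For the new bonds, the bond order of N9-C5 at the transition state, 0.25, is smaller than that of C4-C1, 0.31. Measured against their whole change, C4-C1 stands at 31% of its change in bond order at the transition state, and N9-C5 stands at 22% of its change in bond order. On average the two forming bonds stand at 26% of their change in bond order. The blind forecast that the transition state would be early holds: this is an early transition state.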